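Here is the step as drawn: `COC(=O)C[N:2](C)C.C#C[CH2:5][Br:4]>>C#C[CH2:5][N+:2](C)(C)CC(=O)OC.[Br-:4]`.

The forecaster thought of a tertiary amine nitrogen that would attack an open primary carbon from the back, with bromide leaving. As drawn, from left to right, this step is a Menshutkin reaction (an amine with an alkyl halide). Partner A is `COC(=O)C[N:2](C)C`, which bears N2, and partner B is `C#C[CH2:5][Br:4]`, which bears Br4 and C5.

I read the drawing once more and commit to what it shows. N2 carries two methyl groups and a methylene. That methylene leads to the ester group. C5 is a methylene too, set between the alkyne and Br4. N2-C5 forms and C5-Br4 breaks. The alkyne stays untouched in the drawing, and so does the ester group. The left side is neutral. The right side holds a cation with a positive nitrogen, and a bromide anion.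

I take the forecaster's barrier next. The forecaster reasoned that the ester one carbon from the nitrogen would pull electron density away inductively. That should make N2 somewhat less nucleophilic than a plain trialkylamine nitrogen, and it should raise the barrier a little. The forecaster argued that making an ion pair from neutral partners should push the barrier up too. The alkyne beside C5 should activate that carbon toward attack from the back, and that should pull the barrier down. Bromide should be a good leaving group. The polar continuum should stabilise a charge-separated transition state. The forecaster concluded that these pushes and pulls would settle on one definite barrier above the complex.

I take the forecaster's geometry now. The carbon-bromine bond should be stretched well beyond its normal length at the transition state. The nitrogen-carbon bond should be partially formed there. The forecaster guessed one definite length for each. The two changes should run roughly in step, and the forecaster concluded that the transition state would be central.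

That is the whole forecast. Now I open the calculation and go one item at a time. What kind of path is it? The path runs in one stage.

I start with the bond that breaks. The calculation has C5-Br4 measuring 2.01 Å at the reactant end of the path, then C5-Br4 measuring 2.46 Å at the transition state. The forecast of 2.45 Å for C5-Br4 is 0.01 Å shorter than the calculated value and counts as a hit.

I move to the bond that forms. The optimised structures give N2-C5 measuring 1.53 Å at the product end of the path and N2-C5 measuring 2.32 Å at the transition state. The forecast of 2.10 Å for N2-C5 is 0.22 Å shorter than the calculated value.

Lengths are one measure. Bond orders are the next, and I want them before I judge the shape of the saddle. Bond orders are Wiberg bond orders in the IAO basis and charges are IAO charges, at B3LYP-D3(BJ)/ma-def2-SVP (with p functions on hydrogen). The transition state has N2-C5 with a bond order of 0.26 at the transition state and C5-Br4 with a bond order of 0.49. N2-C5 stands at 27% of its change in bond order, and C5-Br4 stands at 47% of its change in bond order. On average the two forming and breaking bonds stand at 37% of their change in bond order. The calculation adds a synchronicity of 0.73 at the transition state. The transition state thus has the two changes less in step than forecast, with the breaking of C5-Br4 ahead. As for its place along the path, the blind forecast that the transition state would be central does not hold: the transition state is early.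

Which pair of orbitals lies closer? The gap from the HOMO of partner A to the LUMO of partner B at B3LYP-D3(BJ)/ma-def2-SVP (with p functions on hydrogen), 4.4 eV, is smaller than the gap from the HOMO of partner B to the LUMO of partner A at B3LYP-D3(BJ)/ma-def2-SVP (with p functions on hydrogen), 7.6 eV. Where does the charge go? Partner A has given up 0.27 e of charge at the transition state, and partner B has taken up 0.27 e of charge at the transition state. The bromine shows it atom by atom, with a charge of -0.13 e on Br4 at the reactant end of the path and a charge of -0.55 e on Br4 at the transition state.

Now I need energies, and I fix their terms once. Unless something else is named, an energy here is an electronic energy at ωB97M-V/def2-TZVP on geometries from B3LYP-D3(BJ)/ma-def2-SVP (with p functions on hydrogen) in a conductor-like polarizable continuum model of acetonitrile, and a barrier is counted from the complex of the two partners; the geometries were optimised in that medium too.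

What does each partner pay to reach the shape of the saddle? The electronic distortion energy of partner A at B3LYP-D3(BJ)/ma-def2-SVP (with p functions on hydrogen) in a conductor-like polarizable continuum model of acetonitrile, 0.8 kcal/mol, is smaller than that of partner B, 15.1 kcal/mol. Against that cost stands an electronic interaction energy of -12.6 kcal/mol between the two distorted partners at the transition state at B3LYP-D3(BJ)/ma-def2-SVP (with p functions on hydrogen) in a conductor-like polarizable continuum model of acetonitrile.

I look at the whole step next. The calculation arrives at a reaction energy in electronic energy between the minima at the two ends of the path at ωB97M-V/def2-TZVP//B3LYP-D3(BJ)/ma-def2-SVP (with p functions on hydrogen) in a conductor-like polarizable continuum model of acetonitrile that comes to -23.2 kcal/mol.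

One question is left, and it is the one I began with. How high is the barrier? The barrier in electronic energy above the complex of the two partners in a conductor-like polarizable continuum model of acetonitrile, always with the saddle point and the minima on both sides as optimised at B3LYP-D3(BJ)/ma-def2-SVP (with p functions on hydrogen), comes to 6.8 kcal/mol at B3LYP-D3(BJ)/ma-def2-SVP (with p functions on hydrogen), 7.4 kcal/mol at B3LYP-D3(BJ)/def2-TZVP, 12.9 kcal/mol at M06-2X/def2-TZVP, 13.8 kcal/mol at ωB97X-D/def2-TZVP and 13.6 kcal/mol at ωB97M-V/def2-TZVP. The blind forecast of 21.0 kcal/mol for the barrier in electronic energy above the complex of the two partners at ωB97M-V/def2-TZVP//B3LYP-D3(BJ)/ma-def2-SVP (with p functions on hydrogen) in a conductor-like polarizable continuum model of acetonitrile lies 7.4 kcal/mol over the calculated value.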